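Question: in the step `C[CH:7]=[N+:1]=[N-:3].CC(=O)[C:6]#[CH:8]>>CC(=O)[C:6]1=[CH:8][C@@H:7](C)[N:1]=[N:3]1`, which bonds change between which atoms, and what barrier does the calculation give for it? As drawn, from left to right, this step is a 1,3-dipolar cycloaddition of a diazo compound to an alkyne.

Two bonds have to be made, C7-C8 and N3-C6, and none has to be broken outright. Two drawn multiple bonds are reduced by one order: C7-N1 drops to a single bond, and C8-C6 drops to a double bond.

The diazo compound is `C[CH:7]=[N+:1]=[N-:3]`. Its carbon C7 carries one methyl group and one hydrogen and is double-bonded to N1, the central nitrogen, which bears the formal positive charge. N1 is joined to the end nitrogen N3, which bears the formal negative charge, so C7, N1 and N3 form an open chain of three atoms.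

The alkyne is `CC(=O)[C:6]#[CH:8]`. Its triple bond runs between C6 and C8. C6 carries an acetyl group, joined through the carbonyl carbon, and C8 carries a hydrogen. The acetyl group and the methyl group on C7 take part in none of the listed bond changes.

The two molecules are paired end to end: the carbon end of the chain, C7, meets the hydrogen-bearing alkyne carbon C8, and the nitrogen end, N3, meets the acetyl-bearing carbon C6.

The product `CC(=O)[C:6]1=[CH:8][C@@H:7](C)[N:1]=[N:3]1` holds a new five-membered ring, closed by the two new bonds, and both formal charges are gone. C7 now bears four single bonds, to its methyl group, its hydrogen, C8 and N1, and is a stereocentre, drawn in one configuration.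

Electronic energies in the gas phase, barriers from the separated molecules; both levels on geometries from B3LYP-D3(BJ)/def2-SVP. +3.6 kcal/mol: by so much this step's barrier moves from B3LYP-D3(BJ)/def2-SVP, 4.4 kcal/mol, to ωB97M-V/def2-TZVP, 8.0 kcal/mol. Over 226 steps of the class, computed alike, that change has a median of +3.7 kcal/mol; its middle eight tenths run from +2.8 kcal/mol to +6.4 kcal/mol: this step lies inside that span. For a next step of this class computed alike: add the class's median to the barrier at B3LYP-D3(BJ)/def2-SVP and allow for 2.7 kcal/mol: so near the sum came to the barrier at ωB97M-V/def2-TZVP in eight of ten or more of these steps. On this step itself 4.4 kcal/mol with the median added gives 8.1 kcal/mol, 0.1 kcal/mol from the 8.0 kcal/mol at ωB97M-V/def2-TZVP: within that allowance.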